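`[Au+:4]<-1(<-[CH:1]#[C:3]1CN[C:7](c1n(c2ccc(cc2c1)-c1ccc(C(F)(F)F)cc1)[OH:6])=[O:5])<-[P:2](C(C)(C)C)(C)C(C)(C)C`

Start with the groups next to the metal: Au4 holds the phosphorus atom P2 on one hand and the alkyne C1-C3 on the other. Here is the step. `[Au+:4]<-1(<-[CH:1]#[C:3]1CN[C:7](c1n(c2ccc(cc2c1)-c1ccc(C(F)(F)F)cc1)[OH:6])=[O:5])<-[P:2](C(C)(C)C)(C)C(C)(C)C>>[Au:4](/[CH:1]=[C:3]1\C[NH+]=[C:7]([O:5]1)c1n(c2c(c1)cc(-c1ccc(cc1)C(F)(F)F)cc2)[OH:6])<-[P:2](C(C)(C)C)(C)C(C)(C)C`. The step is the attack of an amide oxygen on an alkyne bound to gold. C3 carries a methylene group, which leads through the amide nitrogen to C7 and its oxygen O5. OrbMol v2 (a neural network potential) yielded the coordinates and energies. C7 also carries an indole whose nitrogen bears the hydroxy group with H6, and a trifluoromethylphenyl group sits on the far ring of that indole. Arrows in the drawing mark ligand atoms that lend electrons to the metal, and neighbouring carbons with arrows are held side-on as one unit. The ligands on Au4 at the start include di-tert-butylmethylphosphine. As the drawing has it, C3-O5 forms, and Au4-C3 breaks. In the final form C3, O5, C7, the nitrogen and the methylene carbon make up one ring.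

What charge does the drawing carry? The system holds a single positive charge overall, and the counterion was left out. Where does this step stand in the whole? This is a single step of the cycle, from a complex taken as formed.

How far has O5 come at the top? C3-O5 is 2.12 Å at the saddle point and 1.47 Å after the step. And what of C3 and the metal? Before the step Au4-C3 is 2.37 Å, at the saddle point 2.72 Å, after the step 3.01 Å. What happens at C1? Before the step Au4-C1 is 2.27 Å, at the transition state 2.12 Å, after the step 2.06 Å. Before the step the angle Au4-C1-C3 is 79°, at the transition state 105°, after the step 125°. What of the alkyne itself? At the transition state C1-C3 comes to 1.24 Å; it is 1.22 Å before the step and 1.31 Å after the step. And the amide carbonyl? O5-C7 is 1.24 Å before the step, 1.24 Å at the transition state and 1.29 Å after the step. What does the angle at Au4 do? At the saddle point the angle P2-Au4-C1 is 175°, after the step 179°. Does H6 stay by O5? H6···O5 is 1.8 Å before the step, 2.3 Å at the saddle and 2.7 Å after the step.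

OrbMol v2 was fitted to ωB97M-V/def2-TZVPD; a small network trained at this level on like steps corrected its electronic energies. Now, what does the climb cost? The scale is gas-phase electronic energy, from the starting form, unless noted. You pay a barrier of 12.1 kcal/mol in electronic energy. The barrier belongs to one initial conformer. The table also gives a free energy barrier of 10.4 kcal/mol at 298 K and one atmosphere (low modes after Grimme). Thermal terms stem from the potential without the correction. You can read off a return barrier of 16.0 kcal/mol in electronic energy. Counted from the start, the final form is 3.9 kcal/mol lower in electronic energy. The free energy of the step at 298 K comes to -2.8 kcal/mol.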